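We stand at the reactant end of the path and put the whole change on the board: `Clc1ccc([N:6]=[N+:3]=[N-:9])cc1.[CH:5]#[CH:4]>>Clc1ccc(-[n:6]2[n:3][n:9][cH:4][cH:5]2)cc1`. On the left are two molecules, the azide `[N-:9]=[N+:3]=[N:6]c1ccc(Cl)cc1` and the alkyne `[CH:5]#[CH:4]`. Let us walk along the azide chain. N6 carries the chlorophenyl ring, N3 in the middle carries the formal plus charge, and N9 at the tip carries the formal minus charge. The chlorine stands para to N6 on the benzene ring, on both sides of the arrow. C4 and C5 are joined by the triple bond, and each holds one hydrogen.

On the right we have one molecule, `Clc1ccc(-[n:6]2[cH:5][cH:4][n:9][n:3]2)cc1`, with a new five-membered ring of three nitrogens and two carbons. Reading round that ring, we meet N6, N3, N9, C4, C5 and then N6 again.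

The step drawn here, read from left to right, is a 1,3-dipolar cycloaddition of an azide to an alkyne.

Two new bonds appear in the drawing: N6-C5 forms, and N9-C4 forms. N3-N9 and C5-C4 join the same atoms on both sides of the arrow. The two new bonds are the distances we watch from here on.

We need our terms on the board now. What follows is electronic energy at B3LYP-D3(BJ)/def2-SVP in the gas phase, with each barrier counted from the complex of the two partners, wherever nothing else is named. Likewise, the bond orders are of Wiberg's kind, in the IAO basis and the charges are IAO charges. The path has a single stage.

Where on that path does the transition state lie? The transition state lies at 32% of the stretch of the path in which the bonds change. How far have the bond changes come at that saddle point? Judged by how far the bond changes have come at the transition state, 23% on average (under 40% early, over 60% late), the transition state is early; the per cent of the stretch says where it lies on the way, which is another measure. And how high is it? The calculation gives a barrier of 17.7 kcal/mol at B3LYP-D3(BJ)/def2-SVP in the gas phase, in electronic energy, above the complex of the two partners. Beside it we place a barrier of 22.5 kcal/mol at ωB97M-V/def2-TZVP//B3LYP-D3(BJ)/def2-SVP in the gas phase, in electronic energy, above the complex of the two partners.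

We walk on along the path, with our eyes on N6-C5 and N9-C4. 51% of the way along the stretch of the path in which the bonds change, the electronic energy at B3LYP-D3(BJ)/def2-SVP in the gas phase lies 11.2 kcal/mol above the complex of the two partners; N6-C5 measures 2.03 Å (bond order 0.52), N9-C4 measures 1.89 Å (0.63). We stay with the same two atom pairs, N6 with C5 and N9 with C4, and walk on again. 98% of the way along that stretch, the energy lies at -54.6 kcal/mol; N6-C5 measures 1.49 Å (bond order 1.15), N9-C4 measures 1.39 Å (1.27). At 98% of that stretch the path is not yet at its end: the energy there lies 13.9 kcal/mol above the minimum at the product end of the path. For the whole step we have a reaction energy of -68.5 kcal/mol at B3LYP-D3(BJ)/def2-SVP in the gas phase, in electronic energy, between the minima at the two ends of the path.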